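The question is what happens at the reacting atoms of `COCC[C:9]#[CH:4].C[BH:8]C>>COCC/[CH:9]=[CH:4]/[B:8](C)C`, and where this step stands in its class. C4-B8 and C9-H8 are the bonds that form, and B8-H8 is the bond that breaks. The step drawn here, read from left to right, is a hydroboration of an alkyne by a free monomeric borane, boron and hydrogen adding to one side over four centres. The alkyne on the left carries its triple bond C4-C9 at the end of the chain: C4 bears one hydrogen, and C9 bears a two-carbon chain that ends in a methoxy group. The borane, dimethylborane, has two methyl groups and the hydrogen H8 on B8. On the right stands one molecule, an alkenylborane, with C4-C9 drawn as a double bond. H8 passes from B8 to C9. C4 now bears B8 and its one hydrogen, and C9 bears the former H8 and the chain. B8 has three carbon neighbours: C4 and its two methyl groups. B8 and the chain stand on opposite sides of the double bond, B8 and H8 on the same side. A reaction energy is the difference between the separate, relaxed molecules of the two sides; one set of geometries, optimised at B3LYP-D3(BJ)/def2-SVP, serves both levels; electronic energies in the gas phase are used throughout. At B3LYP-D3(BJ)/def2-SVP this step's reaction energy is -53.4 kcal/mol; at ωB97M-V/def2-TZVP it is -49.7 kcal/mol: a shift of +3.7 kcal/mol. For this class (104 counted steps), shifts run from +2.8 kcal/mol to +4.4 kcal/mol in eight cases of ten, with a median of +3.6 kcal/mol; among those counted, this step lies inside that span. On a further step of the class, the class's rule gives that step's reaction energy at ωB97M-V/def2-TZVP as the one at B3LYP-D3(BJ)/def2-SVP plus 3.6 kcal/mol, with a margin of 0.8 kcal/mol, as far as that span reaches from the median; such a margin covers the move from one level to the other and says nothing of the error left at the second. Worked on this step, -53.4 kcal/mol plus 3.6 kcal/mol makes -49.8 kcal/mol, where ωB97M-V/def2-TZVP gives -49.7 kcal/mol; the two values lie 0.1 kcal/mol apart, inside the margin.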